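What has to be known first is what the structures offer: `COC(=O)[C:3](S(C)(=O)=O)=[N+:2]=[N-:8].Cl[C:5]#[CH:1]>>COC(=O)[C@:3]1(S(C)(=O)=O)[N:2]=[N:8][C:5](Cl)=[CH:1]1`. At first sight the forecaster reasoned that the ester group and the methylsulfonyl group on C3 would draw electron density out of the dipole and leave it a sluggish nucleophile. The step drawn here, read from left to right, is a 1,3-dipolar cycloaddition of a diazo compound to an alkyne. Partner A is `COC(=O)[C:3](=[N+:2]=[N-:8])S(C)(=O)=O`, which bears N2, C3 and N8, and partner B is `[CH:1]#[C:5]Cl`, which bears C1 and C5. Two bonds form, C3-C1 and N8-C5, and the ring that closes has five atoms: C3, N2, N8, C5 and C1. C3 bears both the ester group and the methylsulfonyl group, C5 bears the chlorine and C1 bears a hydrogen. C3-N2 drops to a single bond, and C1-C5 drops from a triple to a double bond.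

The forecaster expected the chlorine on C5 to activate the alkyne only mildly. The forecaster concluded that neither molecule would be strongly pushed toward the other, and it guessed a single figure for the barrier above the complex of the two. The forecaster reasoned that C3 would be the more nucleophilic end of the dipole, and that C1 would be the more electrophilic alkyne carbon because the chlorine on C5 would pull density toward itself. It expected C3-C1 to be the more advanced bond at the transition state, and it guessed a length for that bond. It reasoned that N8-C5 would lag behind because it would link the less reactive nitrogen end to the chlorine-bearing carbon, and it guessed a length for that bond too. The forecaster judged that both distances would still differ from the final bond lengths; it judged too that the heavy-atom framework would already be bent. It concluded that the transition state would be central.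

What must a sceptic ask of the calculation? The shape of the path comes before anything else. The path has a single stage.

Next, how long is the contact at the carbon end? The optimised structure has C3-C1 at 2.22 Å at the transition state. The forecast of 2.22 Å for C3-C1 came out exactly right, which counts as a hit.

And the contact at the nitrogen end? Here the optimised structure has N8-C5 at 2.28 Å. The forecast of 2.60 Å for N8-C5 came out 0.32 Å too long.

A length means little without a yardstick. The finished ring supplies one, with C3-C1 at 1.48 Å at the product end of the path and N8-C5 at 1.43 Å.

Lengths alone leave open how much bonding exists at the saddle point, and for that question the charges are IAO charges and the bond orders are of Wiberg's kind, in the IAO basis, at B3LYP-D3(BJ)/def2-SVP. The new bonds show a C3-C1 bond order of 0.31 at the transition state and an N8-C5 bond order of 0.26. And the bonds that were present from the start? The transition state has a C3-N2 bond order of 1.25, a C1-C5 bond order of 2.48 and an N2-N8 bond order of 2.32.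

How much of the whole change does that represent? C3-C1 stands at 30% of its change in bond order, and N8-C5 stands at 24% of its change in bond order. On average the two forming bonds stand at 27% of their change in bond order. The blind forecast that the transition state would be central does not hold: the transition state is early.

Which way has charge moved by then? Partner A has given up 0.08 e of charge at the transition state, and partner B has taken up 0.08 e of charge at the transition state. What charge does C3 carry along the way? The path opens with C3 with a charge of -0.38 e at the reactant end of the path and arrives at C3 with a charge of -0.25 e at the transition state. Which pair of frontier orbitals lies closer? The gap from the HOMO of partner B to the LUMO of partner A at B3LYP-D3(BJ)/def2-SVP, 4.8 eV, is smaller than the gap from the HOMO of partner A to the LUMO of partner B at B3LYP-D3(BJ)/def2-SVP, 8.4 eV.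

That leaves the energies, and their terms need fixing before any figure is trusted: unless something else is named, an energy here is an electronic energy with zero-point energy at ωB97M-V/def2-TZVP on geometries from B3LYP-D3(BJ)/def2-SVP in the gas phase and a barrier is counted from the complex of the two partners. What does closing the ring bring overall? The two ends of the path are separated by a reaction energy of -40.8 kcal/mol at ωB97M-V/def2-TZVP//B3LYP-D3(BJ)/def2-SVP in the gas phase, in electronic energy with zero-point energy, between the minima at the two ends of the path.

What does it cost to bend the two molecules into their shapes at the saddle point, and what comes back from their contact? The 20.3 kcal/mol of electronic energy to distort partner A, the 11.5 kcal/mol of electronic energy to distort partner B and the electronic interaction energy of -15.1 kcal/mol between them add up to the barrier of 16.7 kcal/mol in electronic energy above the separated molecules at B3LYP-D3(BJ)/def2-SVP in the gas phase.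

Finally, how high is the climb from the complex? The calculation gives a 27.0 kcal/mol barrier at ωB97M-V/def2-TZVP//B3LYP-D3(BJ)/def2-SVP in the gas phase, in electronic energy with zero-point energy, above the complex of the two partners. The blind forecast of 18.0 kcal/mol for the barrier in electronic energy with zero-point energy above the complex of the two partners at ωB97M-V/def2-TZVP//B3LYP-D3(BJ)/def2-SVP in the gas phase came out 9.0 kcal/mol too low.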